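`C/[N:3]=[CH:7]/[CH:5]=[C:6](/c1ccncc1)[O:4][C:2](C)=O`

N3-C2 to make, O4-C2 to break: those two bonds are the core of `C/[N:3]=[CH:7]/[CH:5]=[C:6](/c1ccncc1)[O:4][C:2](C)=O>>C[N:3](/[CH:7]=[CH:5]\[C:6](c1ccncc1)=[O:4])[C:2](C)=O`.

The step drawn here, read from left to right, is a 1,5-shift of an acyl group from oxygen to nitrogen.

Start with the reactant. It is a single molecule with one ring, an imine and an enol acetate in the same skeleton. The chain of reacting atoms runs N3, C7, C5, C6, O4, with C2 attached to O4. N3 carries a methyl group and a double bond to C7, and it has no acyl group yet. C7 and C5 each carry one hydrogen and are joined by a single bond. C5 has a double bond to C6. C6 carries O4 and a six-membered pyridine ring, attached through the carbon opposite the ring nitrogen; that ring stands outside the reacting atoms. O4 is a single-bonded oxygen between C6 and C2. C2 is the acetyl carbon: it bears a methyl group and a carbonyl oxygen, and neither of those bonds is among the changes. As drawn, O4 and C7 are cis on the C5-C6 double bond, and the methyl group on N3 is trans to C5 across the N3-C7 double bond.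

N3 and O4 are the two ends of the chain, and C2 is bonded to one end in the reactant and to the other in the product. Along the chain, four bonds change order as drawn: N3-C7 drops to a single bond, C7-C5 rises to a double bond, C5-C6 drops to a single bond, and C6-O4 rises to a double bond.

What is new in the product: N3 is now an amide nitrogen bearing the methyl group, the acetyl group and C7; O4 is the carbonyl oxygen of a ketone at C6, which keeps the pyridine ring; and N3 and C6 stand cis on the C7-C5 double bond.

Both barriers count from the reactant at its lowest located minimum, at B3LYP-D3(BJ)/def2-SVP, with geometries and harmonic frequencies of that level, as an ideal gas at 298.15 K and 1 atm; in this class one molecule passes through the saddle point.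

From electronic to Gibbs free energy a barrier adds three changes: zero-point energy, thermal enthalpy, and entropy times minus the temperature.

7.7 kcal/mol in electronic energy, 10.2 kcal/mol in free energy: a correction of +2.5 kcal/mol.

One molecule keeps its translation and nearly all its rotation: the entropy term alone comes to +3.1 kcal/mol.

In the 96 reactions counted for this class the median correction is +2.0 kcal/mol, four in five from +1.2 kcal/mol to +2.5 kcal/mol; here it lies at the upper end of that range.

Among these reactions a correction of +2.0 kcal/mol brought the electronic barrier to the one in free energy, within a margin of 0.8 kcal/mol, in at least four cases in five.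

Here: 9.7 kcal/mol by the sum, 10.2 kcal/mol by the calculation: 0.5 kcal/mol apart, inside the margin.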